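Which groups sit on or next to the reacting atoms in `C[C:2](=[O:1])[O:5][C@@H:8](c1cccc(Cl)c1)[CH3:7]>>C[C:2]([OH:1])=[O:5].Clc1cccc([CH:8]=[CH2:7])c1`? C8 bears one hydrogen, a phenyl ring with chlorine at the meta position, the methyl carbon C7 and the ester oxygen O5, and these four different groups make C8 a stereocentre. O5 links C8 to the carbonyl carbon C2. Besides O5, C2 carries the doubly bonded oxygen O1 and a methyl group of its own. H7 is one of the three hydrogens on C7.

The step drawn here, read from left to right, is an ester pyrolysis (syn elimination of an acid from a carboxylic or carbonic ester).

Which atoms take part? Six of them: O1, C2, O5, C8, C7 and H7. The phenyl ring, its chlorine and the methyl group on C2 hold no bond that changes. At the saddle point the six reacting atoms form a ring.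

Which bonds are lost? Two bonds break: C8-O5, which joins the ester oxygen to the benzylic carbon, and H7-C7, which holds the hydrogen on the methyl carbon. Cutting C8-O5 divides the reactant into two fragments, an oxygen fragment with C2, O1 and O5 and a carbon fragment with C7, C8 and the ring.

Where does H7 end up? One bond forms, H7-O1. It joins the hydrogen from the carbon fragment to the carbonyl oxygen of the oxygen fragment.

What is new in the two products? The oxygen fragment is acetic acid, `C[C:2](=[O:5])[OH:1]`: C2-O1 drops to a single bond, O5-C2 rises to a double bond, and O1 now bears the former H7 as a hydroxyl group. O5, the ester oxygen of the reactant, is the carbonyl oxygen of the acid. The carbon fragment is the alkene `[CH2:7]=[CH:8]c1cccc(Cl)c1`: C7-C8 rises to a double bond, C7 now bears two hydrogens, and C8 bears one hydrogen and the chlorinated ring.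

In this class one molecule passes through the saddle point; level, geometries and harmonic frequencies: B3LYP-D3(BJ)/def2-SVP; an ideal gas, 298.15 K, 1 atm; barriers count from the reactant at its lowest located minimum. A Gibbs free energy of activation adds to the electronic barrier the changes in zero-point energy, thermal enthalpy and, times minus the temperature, entropy. The barrier goes from 43.9 kcal/mol in electronic energy to 38.4 kcal/mol in free energy: by -5.5 kcal/mol. One molecule keeps its translation and nearly all its rotation: the entropy term alone comes to -1.1 kcal/mol. 208 reactions counted for the class: a median correction of -4.8 kcal/mol, four in five between -5.8 kcal/mol and -3.8 kcal/mol; here it lies inside that range. For a further reaction of the class: its electronic barrier less 4.8 kcal/mol, margin 1.0 kcal/mol: enough in at least four of five counted reactions. What the median correction gives here, 39.1 kcal/mol, misses the computed 38.4 kcal/mol by 0.7 kcal/mol: inside the margin.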